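`O[CH:2]=[O:6].O=[C:8]1NC[C:3]1=O`

The bonds to be made and broken, C2-C8, C3-O6 and C3-C8, stand between the two sides of `O[CH:2]=[O:6].O=[C:8]1NC[C:3]1=O>>O=[C:8]1NC[C:3](=O)[O:6][CH:2]1O`. The bonds that change in this step: a carbon-carbon bond forms, a carbon-oxygen bond forms, a carbon-carbon bond breaks and a carbon-oxygen double bond becomes a single bond; the members of its class, steps that start from two molecules, drawn from a public data set and recomputed here, share this pattern. Of a structure only the changing bonds, and which of them have an atom in common, decide on membership; 10 non-hydrogen atoms is the largest member's size. One reactant is formic acid, `[O:6]=[CH:2]O`, in which C2 carries a hydrogen, a hydroxyl group and the double bond to O6. The other is azetidine-2,3-dione, `O=[C:3]1CN[C:8]1=O`, a four-membered ring made up of C8, a ring nitrogen bearing a hydrogen, a methylene carbon and C3. Both C3 and C8 are carbonyl carbons, and the C3-C8 bond joins them directly. C8 is also bonded to the ring nitrogen and belongs to an amide group. C3 is also bonded to the methylene carbon and belongs to a ketone group. In this step C2-C8 forms, C3-O6 forms, C3-C8 breaks and C2-O6 drops to a single bond. At the saddle point the reacting atoms C2, O6, C3 and C8 form a ring of four atoms. The product, `O=[C:3]1CN[C:8](=O)[CH:2](O)[O:6]1`, has a six-membered ring in which O6 and C2 stand between C3 and C8. C3 is now the carbonyl carbon of a ring ester, and C2 is a ring carbon bearing a hydrogen and a hydroxyl group. Gas phase, electronic energies, barriers from the separated molecules; the geometries come from B3LYP-D3(BJ)/def2-SVP. The barrier of this step: 45.8 kcal/mol at M06-2X/def2-TZVP; 47.0 kcal/mol at ωB97M-V/def2-TZVP; the move, +1.2 kcal/mol. Its class, 73 steps computed alike, has a median of +0.9 kcal/mol for that change, with eight of ten from -0.5 kcal/mol to +1.5 kcal/mol: this step lies inside that span. Here the allowance outweighs the class's median move, +0.9 kcal/mol; for a next step of this class computed alike, add the class's median to its barrier at M06-2X/def2-TZVP and allow 1.4 kcal/mol either way for the barrier at ωB97M-V/def2-TZVP: of the steps counted, eight of ten or more bear that out. 1.2 kcal/mol is this step's miss with nothing added, 0.3 kcal/mol its miss with the median added (45.8 kcal/mol gives 46.7 kcal/mol, against 47.0 kcal/mol at ωB97M-V/def2-TZVP); the second is within the allowance. This step is itself among the 73 steps counted.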